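Which groups sit on the reacting atoms of `CNC(=O)[CH:3]=[CH2:8].C[C:9](=[O:5])[O:10][OH:7]>>CNC(=O)[C@H:3]1[CH2:8][O:7]1.C[C:9]([OH:5])=[O:10]`? C8 is a bare methylene end: it carries two hydrogens and is bonded otherwise to C3 alone. C3 carries one hydrogen and the carbonyl carbon of an amide group, and the nitrogen of that amide carries one hydrogen and a methyl group. The carbonyl group therefore stands directly on one alkene carbon, C3, and C8 bears no group at all. In the other molecule, C9 carries a methyl group, a doubly bonded O5 and a singly bonded O10. O10 is joined to O7, and O7 carries H7.

The step drawn here, read from left to right, is an epoxidation of an alkene by a peracid (the Prilezhaev reaction).

Where does O7 go? It moves to the alkene. C8-O7 forms and C3-O7 forms, and C8-C3 drops to a single bond. The product `CNC(=O)[C@H:3]1[CH2:8][O:7]1` holds a three-membered ring of C3, C8 and O7. C3 keeps its hydrogen and its amide group, which stands outside that ring, and C8 keeps its two hydrogens. As drawn, C3 is a stereocentre in this product.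

What becomes of the rest of the peracid? O7-O10 breaks and O7-H7 breaks. H7 passes to the carbonyl oxygen of the peracid, and H7-O5 forms. C9-O5 drops to a single bond, and O10-C9 rises to a double bond. The two oxygens on C9 thus exchange their roles, and the methyl group on C9 stays as it is. What leaves is acetic acid, `CC(=O)O`.

How many changes does this one step hold? Three bonds form, two bonds break, and three bonds change their order, all on a single path through a single saddle point. In the transition state of this step, the amide carbonyl group is s-cis to the reacting C8-C3 double bond.

How far have the forming and breaking bonds come at that saddle point, on the path followed down to both ends?

How far a bond has come means the share that it has made of its change in Wiberg bond order between the path's two ends; energies are electronic, at B3LYP-D3(BJ)/def2-SVP, in the gas phase, counted from the complex of the two partners. 23.2 kcal/mol up to the saddle point, -54.9 kcal/mol from end to end of the path. The saddle point has C8-O7 at 1.97 Å (bond order 0.38), C3-O7 at 2.10 Å (bond order 0.30), H7-O5 at 1.58 Å (bond order 0.17), O7-H7 at 1.02 Å (bond order 0.69) and O7-O10 at 1.87 Å (bond order 0.49).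

There the several forming and breaking bonds have come 31% of their way on the mean; in its class, 120 steps computed alike, the median is 28% and eight of ten lie between 23% and 32%: this step lies at the upper edge of that span, within a point of its end. Up to a reaction energy of -52.6 kcal/mol, their median, these steps make up the more downhill half, with saddle points at a median of 27%; the other half at 29%: in this class the bonds have come less far at the saddle points of the more downhill steps; this step is of the more downhill half. Three classes computed alike, in the order of their median reaction energies, each with that median and with the median of how far the bonds have come at its saddle points: this step's class, 120 steps: -52.6 kcal/mol, 28%; a loss of carbon dioxide from a beta-lactone ([2+2] cycloreversion to an alkene), 142 steps: -14.7 kcal/mol, 59%; an ester pyrolysis (syn elimination of an acid from a carboxylic or carbonic ester), 54 steps: +9.6 kcal/mol, 53%. Eight of ten or more of the steps of this step's class keep within 5 points of its median; allow for as much on a next step of the class; less far the more downhill that next step is.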